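`CCC[C:8]#[N+:5][S-:1].c1cc([C:4]#[CH:6])co1`

Study notes, one step, two partners. On the left partner a propyl chain sits on C8, and C8 is joined by a triple bond to N5. N5 carries the formal plus charge and bears S1, the terminal atom, which carries the formal minus charge. On the right partner a furan ring sits on C4, joined to it through a ring carbon, and C4 is joined by a triple bond to C6. C6 is the terminal alkyne carbon and carries one hydrogen, with no other substituent. As drawn: `CCC[C:8]#[N+:5][S-:1].c1cc([C:4]#[CH:6])co1>>CCC[c:8]1[n:5][s:1][cH:6][c:4]1-c1ccoc1`.

As drawn, from left to right, this step is a 1,3-dipolar cycloaddition of a nitrile sulfide to an alkyne.

Across the arrow, C8 is bonded to C4 and S1 is bonded to C6. Two bonds form, C8-C4 and S1-C6, and every heavy atom on the left is still there on the right. The product holds a five-membered ring. Going round it one meets C8, N5, S1, C6 and C4. The propyl chain stays on C8 and the furan ring stays on C4, on neighbouring ring atoms. N5 stays between C8 and S1 on both sides of the arrow. C8-N5 and C4-C6, drawn triple on the left, are ring bonds on the right. The atoms to watch from here on are C8, C4, S1 and C6.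

Conventions for what comes next: barriers are counted from the complex of the two partners; unless something else is named they are given in electronic energy, in the gas phase, at B3LYP-D3(BJ)/def2-SVP. Likewise, by bond order is meant the Wiberg bond order in the IAO basis, by charge the IAO charge.

Where does the transition state lie? The transition state lies at 27% of the stretch of the path in which the bonds change. Judged by how far the bond changes have come, the transition state is early. For C8-C4 and S1-C6, 27% into the stretch of the path in which the bonds change, the electronic energy at B3LYP-D3(BJ)/def2-SVP in the gas phase stands at 15.7 kcal/mol above the complex of the two partners; C8-C4 is 2.37 Å long (bond order 0.22), S1-C6 is 2.58 Å long (0.29).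

How high is the barrier? The calculation gives a barrier in electronic energy above the complex of the two partners at B3LYP-D3(BJ)/def2-SVP in the gas phase that comes to 15.7 kcal/mol. Right beside it goes a barrier in electronic energy above the complex of the two partners at ωB97M-V/def2-TZVP//B3LYP-D3(BJ)/def2-SVP in the gas phase that comes to 18.5 kcal/mol.

Do the two new bonds change one after the other, or in one stage? Along the path the bonds change in one stage. Bond by bond, C8-C4 reaches half of its change at 51% of the stretch of the path in which the bonds change, and S1-C6 reaches half of its change at 49% of that stretch.

Now C8-C4 and S1-C6 again: 99% into the stretch of the path in which the bonds change, the electronic energy at B3LYP-D3(BJ)/def2-SVP in the gas phase stands at 55.5 kcal/mol below the complex of the two partners; C8-C4 is 1.48 Å long (bond order 1.15), S1-C6 is 1.87 Å long (1.13).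

At 99% of that stretch the path is not yet at its end: the energy there lies 14.1 kcal/mol above the minimum at the product end of the path. The calculation finds a reaction energy in electronic energy between the minima at the two ends of the path at B3LYP-D3(BJ)/def2-SVP in the gas phase that comes to -69.6 kcal/mol.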